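Start at the reactant end of the path, and trust only what the drawing shows. The reaction as drawn is `[CH2:5]=[NH+:6][CH2-:2].C[C:8]#[C:3]c1ccc(Cl)cc1>>C[C:8]1=[C:3](c2ccc(Cl)cc2)[CH2:2][NH:6][CH2:5]1`. As drawn, from left to right, this step is a 1,3-dipolar cycloaddition of an azomethine ylide to an alkyne. On the left stand two separate partners. In `[CH2:5]=[NH+:6][CH2-:2]` three heavy atoms make a chain: C5, N6 and C2. C5-N6 is drawn as a double bond, N6 carries a hydrogen and the formal positive charge, and C2 carries the formal negative charge. In `C[C:8]#[C:3]c1ccc(Cl)cc1` the atoms C8 and C3 share a triple bond; C8 bears a methyl group and C3 a para-chlorophenyl group.

Now read the right-hand side, `C[C:8]1=[C:3](c2ccc(Cl)cc2)[CH2:2][NH:6][CH2:5]1`. The drawing demands two new bonds: C5-C8 forms and C2-C3 forms. C5-N6 drops to a single bond. C8-C3 is drawn double on this side, and the methyl group and the aryl ring stay on their carbons. N6 keeps its hydrogen, and both formal charges are gone. The drawn product holds a ring of five atoms with nitrogen in it. That much is bookkeeping; distances and energies have to come from the calculation.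

Unless the sentence names something else, read every energy as electronic energy at B3LYP-D3(BJ)/def2-SVP in the gas phase and every barrier as measured from the complex of the two partners. By bond order is meant the Wiberg bond order in the IAO basis, by charge the IAO charge.

Begin the test with the two pairs of atoms that the drawing joins, C5 with C8 and C2 with C3. How far apart do they stand, and how much bond order does each pair carry? Once 26% of the stretch of the path in which the bonds change lies behind, the electronic energy at B3LYP-D3(BJ)/def2-SVP in the gas phase has come to 4.3 kcal/mol above the complex of the two partners; C5-C8 measures 2.42 Å (bond order 0.22), C2-C3 measures 2.61 Å (0.15).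

Where, then, does the transition state lie? 27% of the stretch of the path in which the bonds change lies before the transition state. How high does it stand? The calculation assigns it a barrier of 4.4 kcal/mol above the complex of the two partners, in electronic energy at B3LYP-D3(BJ)/def2-SVP in the gas phase. A second figure for the same transition state is a barrier of 5.7 kcal/mol above the complex of the two partners, in electronic energy at ωB97M-V/def2-TZVP//B3LYP-D3(BJ)/def2-SVP in the gas phase. How far have the two forming bonds come at that saddle point? At the transition state the two forming bonds stand, on average, at 19% of their change in bond order; under 40% counts as early and over 60% as late, so it is early; the per cent of the stretch measures something else, the place on the way. The path runs in one stage.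

The drawing shows C5-C8 and C2-C3 as single bonds on the right. What do the two measure further along the stretch, and what bond orders do they carry? Once 99% of the stretch of the path in which the bonds change lies behind, the electronic energy at B3LYP-D3(BJ)/def2-SVP in the gas phase has come to 57.2 kcal/mol below the complex of the two partners; C5-C8 measures 1.56 Å (bond order 0.97), C2-C3 measures 1.64 Å (0.92). The path goes on beyond the point at 99% of that stretch: the energy there is still 18.5 kcal/mol above the minimum at the product end of the path. The calculation gives the step a reaction energy of -75.7 kcal/mol between the minima at the two ends of the path, in electronic energy at B3LYP-D3(BJ)/def2-SVP in the gas phase.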